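The ring of atoms in which the bonds change comes first, and I read it off the step as drawn: `[CH2:6]=[CH:3][CH:5]=[CH2:2].CS(=O)(=O)[C:9]#[C:1]c1ccccc1>>CS(=O)(=O)[C:9]1=[C:1](c2ccccc2)[CH2:2][CH:5]=[CH:3][CH2:6]1`. At the saddle point the reacting atoms form a ring of six atoms: C6, C3, C5, C2, C1, C9. I walk around it. C6 and C2 are the two ends of the four-carbon chain. C9 and C1 are the two alkyne carbons. C9 carries the sulfonyl group. C1 carries the phenyl ring. On the right, C6 is joined to C9 and C2 is joined to C1. That settles the pairing: C6-C9 forms and C2-C1 forms. Two new bonds, then. Now the bonds inside the chain. C3-C5 rises to a double bond. C6-C3 drops to a single bond. C5-C2 drops to a single bond. C9-C1 is drawn triple on the left and double on the right. Both substituents stay where they were, on C9 and C1.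

As drawn, from left to right, this step is a Diels-Alder reaction with an alkyne as the dienophile. A second start with the sulfonyl group turned by a quarter turn about its bond to the alkyne carbon led to another saddle point, higher in electronic energy (b3lyp-d3bj with def2-svp), so the saddle point given here is the lower of the two found, and its barrier is not shown to be the lowest.

Now the geometries. The saddle point and the minima on both sides are optimised at B3LYP-D3(BJ)/def2-SVP, in gas phase. Every other level is a single point on those same geometries. That leaves me two open questions. What does going to each other level do to the barrier? And how high is the barrier at each one? I need a convention before any number: energies are given in electronic energy at B3LYP-D3(BJ)/def2-SVP in the gas phase and a barrier is counted from the separated molecules, unless something else is named.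

Shifts come first. I take the two levels that share a functional, one basis set and then the other. In electronic energy in the gas phase, the change from B3LYP-D3(BJ)/def2-SVP to M06-2X/6-311+G(d,p)//B3LYP-D3(BJ)/def2-SVP raises the barrier, counted from the separated molecules, by 4.7 kcal/mol. Now the same functional with its other basis set. In electronic energy in the gas phase, the change from B3LYP-D3(BJ)/def2-SVP to M06-2X/def2-TZVP//B3LYP-D3(BJ)/def2-SVP raises the barrier, counted from the separated molecules, by 7.7 kcal/mol. I move on to a different functional. In electronic energy in the gas phase, the change from B3LYP-D3(BJ)/def2-SVP to PBE0-D3(BJ)/def2-TZVP//B3LYP-D3(BJ)/def2-SVP raises the barrier, counted from the separated molecules, by 2.7 kcal/mol. One level remains. In electronic energy in the gas phase, the change from B3LYP-D3(BJ)/def2-SVP to ωB97M-V/def2-TZVP//B3LYP-D3(BJ)/def2-SVP raises the barrier, counted from the separated molecules, by 8.1 kcal/mol.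

Now the barriers themselves, starting from the geometry's own level and keeping the same order. On the geometries optimised at B3LYP-D3(BJ)/def2-SVP, the saddle point's and those of the minima on both sides, the barrier in electronic energy above the separated molecules in the gas phase comes to 7.3 kcal/mol at B3LYP-D3(BJ)/def2-SVP, 12.0 kcal/mol at M06-2X/6-311+G(d,p), 15.0 kcal/mol at M06-2X/def2-TZVP, 10.0 kcal/mol at PBE0-D3(BJ)/def2-TZVP and 15.4 kcal/mol at ωB97M-V/def2-TZVP.

One question is left: what lies between the two sides of the step? I start from the level of the geometries, where the calculation has a reaction energy of -71.6 kcal/mol in electronic energy between the separate, relaxed molecules of the two sides at B3LYP-D3(BJ)/def2-SVP in the gas phase. The pair that shares a functional brings a reaction energy of -69.4 kcal/mol in electronic energy between the separate, relaxed molecules of the two sides at M06-2X/6-311+G(d,p)//B3LYP-D3(BJ)/def2-SVP in the gas phase and a reaction energy of -63.9 kcal/mol in electronic energy between the separate, relaxed molecules of the two sides at M06-2X/def2-TZVP//B3LYP-D3(BJ)/def2-SVP in the gas phase. The remaining two bring a reaction energy of -70.8 kcal/mol in electronic energy between the separate, relaxed molecules of the two sides at PBE0-D3(BJ)/def2-TZVP//B3LYP-D3(BJ)/def2-SVP in the gas phase and a reaction energy of -66.8 kcal/mol in electronic energy between the separate, relaxed molecules of the two sides at ωB97M-V/def2-TZVP//B3LYP-D3(BJ)/def2-SVP in the gas phase.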